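How high is the barrier of this addition, and which of the many numbers quoted for a saddle point is "the barrier"?

Let us begin with the drawing, and here is the step: `CCOC[C:7]#[CH:6].C[S:5][OH:1]>>CCOC/[CH:7]=[CH:6]/[S@:5](C)=[O:1]`. On the left, C7 is the inner carbon of the triple bond and carries the methylene that leads to the ether oxygen. C6 is the terminal carbon and keeps its own hydrogen. In the second molecule, S5 bears a methyl group and O1, and O1 bears H1. On the right, the former H1 stands on C7, S5 stands on C6, and O1 is bound to S5 alone. C7-H1 forms, C6-S5 forms, and O1-H1 breaks.

The step drawn here, read from left to right, is a syn addition of a sulfenic acid to an alkyne over five centres, giving the vinyl sulfoxide.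

What would one say from the structures alone? The forecaster reasoned that the soft sulfur should attack and that the triple bond should be a good acceptor. The hydrogen transfer was expected to be geometrically comfortable. The forecaster expected a cost all the same, since the alkyne would have to bend and partial charge would build on C7. The forecaster concluded that the barrier should stay below that of a simple thermal four-centre addition. For the reaction energy, the forecaster argued that two strong sigma bonds and a polar sulfur-oxygen double bond should replace one alkyne pi bond and O1-H1. The alkyne pi bond was thought to be weak beside its replacements, so the step should run clearly downhill.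

Now for the calculation, and the convention comes first. Unless something else is named, an energy here is an electronic energy at ωB97M-V/def2-TZVP on geometries from B3LYP-D3(BJ)/def2-SVP in the gas phase, and a barrier is counted from the separated molecules.

The calculation gives a barrier in electronic energy above the separated molecules at ωB97M-V/def2-TZVP//B3LYP-D3(BJ)/def2-SVP in the gas phase that comes to 14.9 kcal/mol. The blind forecast of 21.0 kcal/mol for the barrier in electronic energy above the separated molecules at ωB97M-V/def2-TZVP//B3LYP-D3(BJ)/def2-SVP in the gas phase lies 6.1 kcal/mol over the calculated value.

Every number from here to the end of the ladder belongs to that one saddle point. The next rung is a barrier in electronic energy with zero-point energy above the separated molecules at ωB97M-V/def2-TZVP//B3LYP-D3(BJ)/def2-SVP in the gas phase that comes to 13.7 kcal/mol. Enthalpy comes next, as a barrier in enthalpy above the separated molecules at ωB97M-V/def2-TZVP//B3LYP-D3(BJ)/def2-SVP in the gas phase that comes to 13.0 kcal/mol. The free energy brings a barrier in free energy (harmonic, 1 atm) above the separated molecules at ωB97M-V/def2-TZVP//B3LYP-D3(BJ)/def2-SVP in the gas phase that comes to 26.0 kcal/mol.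

The treatment of low modes after Grimme gives each vibration an entropy between that of a harmonic oscillator and that of a free rotor, closer to the rotor the softer the vibration, while zero-point energy and enthalpy stay harmonic. That treatment yields a barrier in free energy (low modes after Grimme, 1 atm) above the separated molecules at ωB97M-V/def2-TZVP//B3LYP-D3(BJ)/def2-SVP in the gas phase that comes to 26.7 kcal/mol.

The standard state is the last choice on the ladder. The harmonic treatment there has a barrier in free energy (harmonic, 1 M) above the separated molecules at ωB97M-V/def2-TZVP//B3LYP-D3(BJ)/def2-SVP in the gas phase that comes to 24.1 kcal/mol. The low modes after Grimme have a barrier in free energy (low modes after Grimme, 1 M) above the separated molecules at ωB97M-V/def2-TZVP//B3LYP-D3(BJ)/def2-SVP in the gas phase that comes to 24.8 kcal/mol.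

Now to where the step leads. The path ends in a -13.6 kcal/mol reaction energy in electronic energy between the minima at the two ends of the path at B3LYP-D3(BJ)/def2-SVP in the gas phase. The same minima show a -22.6 kcal/mol reaction energy in electronic energy between the minima at the two ends of the path at ωB97M-V/def2-TZVP//B3LYP-D3(BJ)/def2-SVP in the gas phase. The step also carries a -32.4 kcal/mol reaction energy in electronic energy between the separate, relaxed molecules of the two sides at ωB97M-V/def2-TZVP//B3LYP-D3(BJ)/def2-SVP in the gas phase. The blind forecast of -28.0 kcal/mol for the reaction energy in electronic energy between the separate, relaxed molecules of the two sides at ωB97M-V/def2-TZVP//B3LYP-D3(BJ)/def2-SVP in the gas phase lies 4.4 kcal/mol over the calculated value.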